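In `COc1cccc([C@H:6]([CH:1]=[CH2:8])[O:9][C:7](C(Cl)(Cl)Cl)=[NH:2])c1>>COc1cccc(/[CH:6]=[CH:1]\[CH2:8][NH:2][C:7](C(Cl)(Cl)Cl)=[O:9])c1`, N2-C8 forms. O9-C6 breaks in the same step. The step drawn here, read from left to right, is a [3,3]-sigmatropic rearrangement of an allylic imidate to an amide (the Overman type). The reactant holds the reacting atoms in one open chain of six: N2, C7, O9, C6, C1, C8. C6 is a stereocentre as drawn: it carries a hydrogen, O9, the vinyl carbon C1 and a benzene ring with a methoxy group meta to the point of attachment. C1 bears one hydrogen and is double-bonded to C8, a terminal methylene carbon. O9 links C6 to C7, and C7 carries a trichloromethyl group and a double bond to N2, which bears one hydrogen. N2 and C8 stand at the two ends of the chain. At the saddle point the reacting atoms form a ring of six atoms, in a chair. C7-O9 rises to a double bond and N2-C7 drops to a single bond. C7 is then the carbonyl carbon of an amide. C6-C1 rises to a double bond and C1-C8 drops to a single bond. In the product, C6 bears the benzene ring and one hydrogen, and is no longer a stereocentre. The benzene ring and C8 stand cis across the new alkene as drawn. C8 is a methylene carbon between C1 and N2, and N2 is an amide nitrogen with one hydrogen. Counted from the reactant at its lowest located minimum: electronic energies, gas phase, geometries from B3LYP-D3(BJ)/def2-SVP throughout. The barrier of this step: 34.8 kcal/mol at B3LYP/def2-SVP; 29.3 kcal/mol at B3LYP-D3(BJ)/def2-SVP; the move, -5.5 kcal/mol. The 211 steps of its class computed alike show -3.6 kcal/mol in the median for that change, eight of ten between -6.0 kcal/mol and -2.0 kcal/mol: this step lies inside that span. For a next step of this class computed alike: add the class's median to the barrier at B3LYP/def2-SVP and allow for 2.4 kcal/mol: in eight of ten or more of these steps the sum lay that near the barrier at B3LYP-D3(BJ)/def2-SVP. Taken as it is, this step's barrier at B3LYP/def2-SVP misses the one at B3LYP-D3(BJ)/def2-SVP by 5.5 kcal/mol; the sum with the median, 31.2 kcal/mol, is 1.9 kcal/mol off, within the allowance. This step is one of the 211 steps counted. This step's barrier is better taken from ωB97M-V/def2-TZVP, which on the same geometries gives 36.4 kcal/mol.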